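`[N-:3]=[N+:1]=[O:8].COc1ccccc1C[C:9]#[CH:7]>>COc1ccccc1C[c:9]1[n:3][n:1][o:8][cH:7]1`

`[N-:3]=[N+:1]=[O:8].C[Si](C)(C)CC[C:9]#[CH:7]>>C[Si](C)(C)CC[c:9]1[n:3][n:1][o:8][cH:7]1`

The two reactions shown share their class: either one, taken from left to right as drawn, is a 1,3-dipolar cycloaddition of nitrous oxide to an alkyne.

One group separates the two alkynes: the 2-methoxyphenyl member has a 2-methoxyphenyl ring where the (trimethylsilyl)methyl member has a (trimethylsilyl)methyl group. On the left-hand side of each reaction stand two molecules, nitrous oxide and a terminal alkyne. The nitrous oxide is the chain of N3, N1 and O8, with N1 in the middle, and the triple bond of the alkyne runs between C7, the end carbon with its hydrogen, and C9, the inner carbon. On the right-hand side stands one molecule, built around a five-membered ring of C9, N3, N1, O8 and C7. Two bonds are new, the same two in both reactions: O8-C7 and N3-C9. No pair of atoms joined on the left-hand side comes apart. The triple bond between C7 and C9 is gone, and so are the two double bonds of the chain: those three links stand on the right-hand side as bonds of the ring. The changed group hangs on a methylene carbon, and that methylene is bonded to C9, so on both sides the group sits one atom away from C9.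

The same structures, those optimised at B3LYP-D3(BJ)/def2-SVP, are used at both levels; either member's reaction energy is a difference between the separate, relaxed molecules of the two sides: right-hand side less left-hand side; which member has the lower, that is the more negative, reaction energy is said only for differences above 1.0 kcal/mol; what is compared throughout is the electronic reaction energy in the gas phase.

At B3LYP-D3(BJ)/def2-SVP the 2-methoxyphenyl member shows a reaction energy of -46.7 kcal/mol, the (trimethylsilyl)methyl member one of -46.0 kcal/mol, 0.7 kcal/mol from each other: no lower member is named.

The 2-methoxyphenyl member's reaction energy at ωB97M-V/def2-TZVP amounts to -46.7 kcal/mol, the (trimethylsilyl)methyl member's to -45.4 kcal/mol; the two differ by 1.3 kcal/mol, with the 2-methoxyphenyl member the lower.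

The difference, the (trimethylsilyl)methyl member's reaction energy less the 2-methoxyphenyl member's, is itself a reaction energy: that of a formal exchange, the (trimethylsilyl)methyl member's reaction run forwards and the 2-methoxyphenyl member's run backwards.

Between B3LYP-D3(BJ)/def2-SVP and ωB97M-V/def2-TZVP the shifts in reaction energy are 0.0 kcal/mol for the 2-methoxyphenyl member, +0.6 kcal/mol for the (trimethylsilyl)methyl member: the difference goes from +0.7 kcal/mol to +1.3 kcal/mol, a change of 0.6 kcal/mol.

For this class the count runs over 30 pairs, which draw on 31 reactions: the median shift of a reaction energy is 0.4 kcal/mol in size, the median change of a difference 0.3 kcal/mol; eight in ten differences change by 0.6 kcal/mol or less; of 13 pairs with a lower member at B3LYP-D3(BJ)/def2-SVP, that member is still the lower at ωB97M-V/def2-TZVP in 11, the other one in none, and the call is too close in 2; this pair is one of the pairs counted for the class.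

Looking ahead to the next pair of this class, estimate the difference at ωB97M-V/def2-TZVP by the one at B3LYP-D3(BJ)/def2-SVP; eight times out of ten the two lie within 0.6 kcal/mol; in 11 of the 13 ranked pairs the lower member stays the same; one reaction energy alone shifts by 0.4 kcal/mol in the median, more than the 0.3 kcal/mol of a difference but short of double; whether either level is right in itself, these counts do not say.

This pair: a change of 0.6 kcal/mol in the difference, within the 0.6 kcal/mol that covers eight pairs in ten; the call is too close at B3LYP-D3(BJ)/def2-SVP; at ωB97M-V/def2-TZVP the lower reaction energy belongs to the 2-methoxyphenyl member.

How often such an estimate holds was counted on some computed cases of the class; for further cases it may hold less often.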